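Start with what sits at the reacting atoms in `CC(=O)[CH:8]=[N+:6]=[N-:7].COC[CH:5]=[S:1]>>COC[C@@H:5]1[N:7]=[N:6][C@@H:8](C(C)=O)[S:1]1`. As drawn, from left to right, this step is a 1,3-dipolar cycloaddition of a diazo compound to a thiocarbonyl group. What does the diazo compound carry? Its carbon C8 bears one hydrogen and an acetyl group and is double-bonded to N6, which carries the formal positive charge, while the end atom N7 carries the formal negative charge. And the partner? Its thiocarbonyl carbon C5 bears one hydrogen and a methoxymethyl group, and S1 is bound to C5 alone. Which bonds change, then? Two bonds form: C8-S1 joins the diazo carbon to the sulfur, and N7-C5 joins the end nitrogen to the thiocarbonyl carbon. C8-N6 drops to a single bond, and S1-C5 drops to a single bond. What is new in the product? You now have a five-membered ring, in which C5 bears S1 and N7, and C8 bears S1 and N6. Geometries from B3LYP-D3(BJ)/def2-SVP; on them electronic energies in the gas phase, barriers from the separated molecules. Between B3LYP-D3(BJ)/def2-SVP and B3LYP-D3(BJ)/def2-TZVP this step's barrier moves by +3.1 kcal/mol: from 3.0 kcal/mol to 6.1 kcal/mol. Eight of ten of the 41 steps of its class computed alike show a move between +2.3 kcal/mol and +4.1 kcal/mol, with a median of +3.2 kcal/mol: this step lies inside that span. Take the barrier at B3LYP-D3(BJ)/def2-SVP of a next step computed alike and add the median of its class; the barrier at B3LYP-D3(BJ)/def2-TZVP should lie within 0.9 kcal/mol of that: the sum lay that near in eight of ten or more of the steps counted. Taken as it is, this step's barrier at B3LYP-D3(BJ)/def2-SVP misses the one at B3LYP-D3(BJ)/def2-TZVP by 3.1 kcal/mol; the sum with the median, 6.2 kcal/mol, is 0.1 kcal/mol off, within the allowance. None of the 41 steps counted is this step.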